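When I look at `CC(=O)[N-:2]/[N+:3](C)=[N:1]/C.CC(=O)O[CH:6]=[CH2:5]>>CC(=O)O[C@H:6]1[N:1](C)[N:3](C)[N:2](C(C)=O)[CH2:5]1`, which number do I call the barrier of this step?

Good question, and it takes some patience. Start with the bonds. N1-C6 and N2-C5 are the two bonds that form, and no bond breaks as drawn. N1-N3 drops to a single bond, and C6-C5 drops to a single bond. N2 is the negatively charged nitrogen and carries the acetyl group, N3 is the positively charged nitrogen, and N1 carries a methyl group. C6 bears the acetoxy group, and C5 is the methylene end of the alkene. The product `CC(=O)O[C@@H]1CN(C(C)=O)N(C)N1C` contains a five-membered ring of three nitrogens and two carbons.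

As drawn, from left to right, this step is a 1,3-dipolar cycloaddition of an azimine to an alkene.

The saddle point of this step has the exo shape. Now to your question. Is the barrier one number at all? Which kind of energy does it belong to, and from which starting point is it counted?

To begin with, unless something else is named, an energy here is an electronic energy at ωB97M-V/def2-TZVP on geometries from B3LYP-D3(BJ)/def2-SVP in the gas phase, and a barrier is counted from the separated molecules. The calculation gives the step a 10.1 kcal/mol barrier in electronic energy above the separated molecules at ωB97M-V/def2-TZVP//B3LYP-D3(BJ)/def2-SVP in the gas phase.

Now we move through the kinds of energy, one at a time. Zero-point energy is the energy of vibration that a molecule keeps even in its lowest state. With that term included, the step has a 12.0 kcal/mol barrier in electronic energy with zero-point energy above the separated molecules at ωB97M-V/def2-TZVP//B3LYP-D3(BJ)/def2-SVP in the gas phase. Enthalpy is next, and here the saddle point carries a 10.9 kcal/mol barrier in enthalpy above the separated molecules at ωB97M-V/def2-TZVP//B3LYP-D3(BJ)/def2-SVP in the gas phase. Free energy comes after that, with a 26.9 kcal/mol barrier in free energy (harmonic, 1 atm) above the separated molecules at ωB97M-V/def2-TZVP//B3LYP-D3(BJ)/def2-SVP in the gas phase. A separate treatment of the low modes gives a 26.9 kcal/mol barrier in free energy (low modes after Grimme, 1 atm) above the separated molecules at ωB97M-V/def2-TZVP//B3LYP-D3(BJ)/def2-SVP in the gas phase. The last choice is the standard state, where the step has a 25.0 kcal/mol barrier in free energy (harmonic, 1 M) above the separated molecules at ωB97M-V/def2-TZVP//B3LYP-D3(BJ)/def2-SVP in the gas phase. With the low modes treated separately, that standard state brings a 25.0 kcal/mol barrier in free energy (low modes after Grimme, 1 M) above the separated molecules at ωB97M-V/def2-TZVP//B3LYP-D3(BJ)/def2-SVP in the gas phase.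

All of those count from the separated molecules. The two partners also form a complex, and that complex is a second zero. Counted from there, the saddle point shows a 20.5 kcal/mol barrier in electronic energy above the complex of the two partners at ωB97M-V/def2-TZVP//B3LYP-D3(BJ)/def2-SVP in the gas phase. Free energy from that same zero comes to a 24.0 kcal/mol barrier in free energy (harmonic, 1 M) above the complex of the two partners at ωB97M-V/def2-TZVP//B3LYP-D3(BJ)/def2-SVP in the gas phase.

How far apart do the two zeros lie on the level of the geometries? Counted from the complex of the two partners the barrier in electronic energy at B3LYP-D3(BJ)/def2-SVP in the gas phase is 14.1 kcal/mol higher than counted from the separated molecules. One caution: in a basis of this size each partner borrows the other's basis functions once the two are close, which lowers the complex and the transition state by a few kcal/mol against the separated molecules (basis-set superposition).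

Where does the step lead? The step has a -25.9 kcal/mol reaction energy in electronic energy between the minima at the two ends of the path at B3LYP-D3(BJ)/def2-SVP in the gas phase. The path has a -31.4 kcal/mol reaction energy in electronic energy between the minima at the two ends of the path at ωB97M-V/def2-TZVP//B3LYP-D3(BJ)/def2-SVP in the gas phase.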